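Groups at the reacting atoms, read off the drawn reaction: `C/[C:6](=[CH:4]/[C:5](C(F)(F)F)=[O:1])[O:9][C:2](=O)c1cccc([N+](=O)[O-])c1>>C[C:6](/[CH:4]=[C:5](/C(F)(F)F)[O:1][C:2](=O)c1cccc([N+](=O)[O-])c1)=[O:9]`. The step drawn here, read from left to right, is a 1,5-shift of an acyl group between the two oxygens of an enol ester of a 1,3-dicarbonyl compound.

C6 carries a methyl group, a double bond to C4 and the ester oxygen O9. C4 carries one hydrogen and links C6 to C5. C5 carries a trifluoromethyl group and is the carbonyl carbon of a ketone, with O1 as its carbonyl oxygen. O9 joins C6 to C2, and C2 is the ester carbonyl carbon, with a carbonyl oxygen of its own and a benzene ring that has a nitro group meta to C2. The two ends of the reacting chain differ as drawn: a methyl group and the ester oxygen on C6, a trifluoromethyl group and the ketone oxygen on C5.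

Two of the changes are at C2: O9-C2 breaks and O1-C2 forms. The carbonyl oxygen on C2 and the nitro-bearing ring take part in neither. The other four changes lie along the chain O1, C5, C4, C6, O9. O1-C5 drops to a single bond, C5-C4 rises to a double bond, C4-C6 drops to a single bond and C6-O9 rises to a double bond. The methyl group, the hydrogen on C4 and the trifluoromethyl group stay on their carbons.

In the product, C6 is a methyl ketone carbon with O9 as its carbonyl oxygen, and C5 bears O1 as the new ester oxygen, with the carbon-carbon double bond now between C4 and C5.

The geometries come from B3LYP-D3(BJ)/def2-SVP; the barriers, electronic energies in the gas phase, count from the reactant at its lowest located minimum. 15.7 kcal/mol at B3LYP-D3(BJ)/def2-SVP, 17.6 kcal/mol at ωB97M-V/def2-TZVP: this step's barrier moves by +1.9 kcal/mol between the two. Eight of ten of the 160 steps of its class computed alike show a move between +1.0 kcal/mol and +2.9 kcal/mol, with a median of +1.8 kcal/mol: this step lies inside that span. For a next step of this class computed alike: add the class's median to the barrier at B3LYP-D3(BJ)/def2-SVP and allow for 1.1 kcal/mol: so near the sum came to the barrier at ωB97M-V/def2-TZVP in eight of ten or more of these steps. Tried on this step: 17.5 kcal/mol expected, 17.6 kcal/mol found at ωB97M-V/def2-TZVP: off by 0.1 kcal/mol, inside the allowance.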